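`CC/[C:3](=[C:8](\C)[CH-:10][N+:2]#[C:4]C)[CH3:5]`

The bonds to make and break, H5-C4 and H5-C5, belong to this reaction: `CC/[C:3](=[C:8](\C)[CH-:10][N+:2]#[C:4]C)[CH3:5]>>CC[C:3](/[C:8](C)=[CH:10]\[N:2]=[CH:4]\C)=[CH2:5]`. The step drawn here, read from left to right, is a [1,6] shift of hydrogen from a methyl group, cis to the dipole on the far carbon of the vinyl group, to the nitrile carbon of a C-vinyl nitrile ylide, giving a 2-azatriene. The reactant is an overall neutral molecule that carries two formal charges as drawn. C10 bears one hydrogen and the negative charge, and it is joined to N2, which bears the positive charge. N2 is triply bonded to C4, the nitrile carbon, and C4 bears a methyl group and no hydrogen. C10 is also joined to C8, which bears a methyl group and is double-bonded to C3. C3 bears an ethyl group and the methyl group C5, and H5 is one of the three hydrogens on C5. H5 leaves C5 and ends up on C4. C5-C3 rises to a double bond, C8-C10 rises to a double bond and C3-C8 drops to a single bond. The new features of the product are a terminal methylene at C5, H5 beside the methyl group on C4, and a double bond between N2 and C4. Harmonic frequencies, geometries and energies all come from B3LYP-D3(BJ)/def2-SVP, gas phase; both barriers are heights above the reactant at its lowest located minimum; throughout this class one molecule passes through the saddle point. The energy that vibrations keep at absolute zero, the zero-point energy, differs between starting point and saddle point: that difference is added to the electronic barrier. This step's correction, -2.1 kcal/mol, is the barrier with zero-point energy, 10.2 kcal/mol, less the electronic barrier, 12.3 kcal/mol. Counted over 166 of the class's steps, the correction has a median of -2.2 kcal/mol; the middle four fifths reach from -2.5 kcal/mol to -2.0 kcal/mol; the step told here lies inside that range. Take 2.2 kcal/mol off a further step's electronic barrier to estimate its barrier with zero-point energy; of the class's counted steps at least four in five lay within the margin, 0.3 kcal/mol. 12.3 kcal/mol less 2.2 kcal/mol leaves 10.1 kcal/mol; computed: 10.2 kcal/mol; the gap, 0.1 kcal/mol, lies inside the margin.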